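Look at the drawn step before any energy comes in: `CCCc1cccc(-[c:6]2[n:8][s:2][c:5](=O)[o:4]2)c1>>CCCc1cccc([C:6]#[N+:8][S-:2])c1.O=[C:5]=[O:4]`. On the left you have a five-membered ring with one sulfur, one nitrogen, one oxygen and two carbons. What hangs on that ring? C6 carries a benzene ring, and the benzene ring bears a propyl group in the meta position. C5 carries the carbonyl oxygen and is bonded to S2 and O4. N8 links C6 to S2.

Which bonds must go? C6-O4 breaks and S2-C5 breaks. C5 leaves with its two oxygens, and C5-O4 rises to a double bond. On the right, C6 and N8 are joined by a triple bond, N8 has a positive formal charge and S2 a negative one. As drawn, from left to right, this step is a loss of carbon dioxide from a 1,3,4-oxathiazol-2-one to a nitrile sulfide.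

The saddle point and the minima on both sides were optimised at B3LYP-D3(BJ)/def2-SVP, in gas phase. Every other level here is a single point on those structures. Before any number, note that what follows is electronic energy at B3LYP-D3(BJ)/def2-SVP in the gas phase wherever nothing else is named, with each barrier counted from the reactant at its lowest located minimum. Two questions are open. What does a change of level do to this barrier, and how high does the barrier stand at each level?

Take the shifts now. Stay with the functional of the geometry and change the basis set.

Going from B3LYP-D3(BJ)/def2-SVP to B3LYP/6-31G(d)//B3LYP-D3(BJ)/def2-SVP, in electronic energy in the gas phase, moves the barrier, counted from the reactant at its lowest located minimum, by 0.6 kcal/mol, which counts as about the same (this shift includes the effect of dropping the dispersion correction). And the next basis set in line? Going from B3LYP-D3(BJ)/def2-SVP to B3LYP-D3(BJ)/def2-TZVP//B3LYP-D3(BJ)/def2-SVP, in electronic energy in the gas phase, moves the barrier, counted from the reactant at its lowest located minimum, by 0.7 kcal/mol, which counts as about the same.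

Now change the functional, and again take one basis set, then the other. Going from B3LYP-D3(BJ)/def2-SVP to PBE0-D3(BJ)/def2-SVP//B3LYP-D3(BJ)/def2-SVP, in electronic energy in the gas phase, raises the barrier, counted from the reactant at its lowest located minimum, by 6.1 kcal/mol. Keep this second functional for the last case. Going from B3LYP-D3(BJ)/def2-SVP to PBE0-D3(BJ)/def2-TZVP//B3LYP-D3(BJ)/def2-SVP, in electronic energy in the gas phase, raises the barrier, counted from the reactant at its lowest located minimum, by 6.9 kcal/mol.

Now the barriers themselves, with the geometry's own level in front and the others in the same order. How high does each one stand? Keeping the structures of the saddle point and of the minima on both sides as B3LYP-D3(BJ)/def2-SVP gave them, the barrier in electronic energy above the reactant at its lowest located minimum in the gas phase is 33.5 kcal/mol at B3LYP-D3(BJ)/def2-SVP, 34.1 kcal/mol at B3LYP/6-31G(d), 32.8 kcal/mol at B3LYP-D3(BJ)/def2-TZVP, 39.6 kcal/mol at PBE0-D3(BJ)/def2-SVP and 40.4 kcal/mol at PBE0-D3(BJ)/def2-TZVP.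

One question remains: what energy lies between the two sides of the step? You start from a 14.6 kcal/mol reaction energy in electronic energy between the separate, relaxed molecules of the two sides at B3LYP-D3(BJ)/def2-SVP in the gas phase. Next in the same order comes a 10.1 kcal/mol reaction energy in electronic energy between the separate, relaxed molecules of the two sides at B3LYP/6-31G(d)//B3LYP-D3(BJ)/def2-SVP in the gas phase. Then you have an 11.5 kcal/mol reaction energy in electronic energy between the separate, relaxed molecules of the two sides at B3LYP-D3(BJ)/def2-TZVP//B3LYP-D3(BJ)/def2-SVP in the gas phase. The second functional opens with a 21.5 kcal/mol reaction energy in electronic energy between the separate, relaxed molecules of the two sides at PBE0-D3(BJ)/def2-SVP//B3LYP-D3(BJ)/def2-SVP in the gas phase. The list closes with a 21.0 kcal/mol reaction energy in electronic energy between the separate, relaxed molecules of the two sides at PBE0-D3(BJ)/def2-TZVP//B3LYP-D3(BJ)/def2-SVP in the gas phase.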